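As drawn, the diene `CO[C:1]1=[CH:2][CH:8]=[CH:6]C1` is a five-membered ring that carries a methoxy group on C1, one terminus of its conjugated carbon chain; the other terminus, C6, bears only hydrogen and adjoins the ring methylene. In the partner `O=C/[CH:4]=[CH:9]/Cl` the aldehyde group stands on C4 and the chlorine on C9. Two bonds form, C1-C4 and C6-C9, so the methoxy-bearing carbon is joined to the aldehyde-bearing carbon, and the product is the bicycle `CO[C@:1]12[CH:2]=[CH:8][C@H:6](C1)[C@@H:9](Cl)[C@@H:4]2C=O`. In the same step C2-C8 rises to a double bond, while C1-C2, C8-C6 and C4-C9 each drop to a single bond. The reacting atoms form a ring of six atoms at the exo saddle point, with the diene s-cis.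

How high is this saddle point, and what does the answer depend on? One convention is needed at the outset: what follows is electronic energy at ωB97M-V/def2-TZVP on geometries from B3LYP-D3(BJ)/def2-SVP in the gas phase wherever nothing else is named, with each barrier counted from the separated molecules. For the bare climb the calculation gives a barrier in electronic energy above the separated molecules at ωB97M-V/def2-TZVP//B3LYP-D3(BJ)/def2-SVP in the gas phase that comes to 12.3 kcal/mol.

The kind of energy is varied next. With vibrational terms included, the same saddle point has a barrier in electronic energy with zero-point energy above the separated molecules at ωB97M-V/def2-TZVP//B3LYP-D3(BJ)/def2-SVP in the gas phase that comes to 14.0 kcal/mol. The thermal correction leads to a barrier in enthalpy above the separated molecules at ωB97M-V/def2-TZVP//B3LYP-D3(BJ)/def2-SVP in the gas phase that comes to 13.3 kcal/mol. The free energy of activation is the difference in free energy between the transition state and the chosen reference state, and it is the quantity that enters the rate constant in transition state theory. Here it appears as a barrier in free energy (harmonic, 1 atm) above the separated molecules at ωB97M-V/def2-TZVP//B3LYP-D3(BJ)/def2-SVP in the gas phase that comes to 27.6 kcal/mol. A change in the treatment of the low modes yields a barrier in free energy (low modes after Grimme, 1 atm) above the separated molecules at ωB97M-V/def2-TZVP//B3LYP-D3(BJ)/def2-SVP in the gas phase that comes to 27.9 kcal/mol. A change of standard state on top of that yields a barrier in free energy (low modes after Grimme, 1 M) above the separated molecules at ωB97M-V/def2-TZVP//B3LYP-D3(BJ)/def2-SVP in the gas phase that comes to 26.0 kcal/mol.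

From where is the count begun? With the second starting point, the step has a barrier in electronic energy above the complex of the two partners at ωB97M-V/def2-TZVP//B3LYP-D3(BJ)/def2-SVP in the gas phase that comes to 15.2 kcal/mol. The corresponding free-energy figure is a barrier in free energy (harmonic, 1 atm) above the complex of the two partners at ωB97M-V/def2-TZVP//B3LYP-D3(BJ)/def2-SVP in the gas phase that comes to 18.5 kcal/mol.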